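Which bonds have to be made and broken in `C[N:6](O)[CH2:2][N:5]=[C:7](N)N>>C[N:6](O)[C:7](N)(N)[N:5]=[CH2:2]`, and how far is the barrier of a step like this corrected?

N6-C7 has to form and C2-N6 has to break. In this step, as in every member of its class, a carbon-nitrogen bond forms, a carbon-nitrogen bond breaks, a carbon-nitrogen single bond becomes a double bond and a carbon-nitrogen double bond becomes a single bond; the members are steps that start from one molecule, all from a public data set and recomputed here. Membership goes by the changing bonds and by which of them share an atom, not by what else the molecule bears; the largest member has 10 non-hydrogen atoms.

Start with the reactant, an open chain. N6 carries a methyl group and a hydroxyl group, and its third bond goes to C2, a methylene carbon. C2 is bonded on its other side to N5, and N5 is double-bonded to C7. C7 carries two amino groups. Along the chain N6, C2, N5, C7, the two atoms of the new bond stand at the ends, with C2 and N5 between them. In the same step, C7-N5 drops to a single bond and C2-N5 rises to a double bond. At the saddle point the reacting atoms C2, N5, C7 and N6 form a ring of four atoms. The product has C7 bearing four nitrogens, N5, N6 and the two amino groups, all by single bonds, and C2 as a methylene end with its double bond to N5.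

The two barriers are taken from the minimum at the reactant end of the path; one level serves throughout, B3LYP-D3(BJ)/def2-SVP in the gas phase, for geometries and harmonic frequencies too; in this class one molecule passes through the saddle point. Zero-point energy is what a molecule's vibrations keep at absolute zero; a barrier takes in its change from starting point to saddle point. A correction of -1.6 kcal/mol leads from this step's barrier of 57.4 kcal/mol in electronic energy to 55.8 kcal/mol with zero-point energy. Four in five of 99 counted steps of the class show a correction from -2.5 kcal/mol to -0.8 kcal/mol, median -1.6 kcal/mol; this step's correction lies inside that range. With only the electronic barrier of a further step in hand: take off 1.6 kcal/mol, keep 0.9 kcal/mol as margin; at least four of five counted steps lay inside. Checked on this step itself: 55.8 kcal/mol from the rule, 55.8 kcal/mol from the calculation, a distance of 0.0 kcal/mol, inside the margin.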